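`[N-:1]=[N+:6]=[O:2].CCO[C:4]1=[CH:3]CCCC1`

The ring in which the bonds change has five atoms: N1, N6 and O2 from one molecule, C3 and C4 from the other. The reaction as drawn is `[N-:1]=[N+:6]=[O:2].CCO[C:4]1=[CH:3]CCCC1>>CCO[C@:4]12CCCC[C@H:3]1[N:1]=[N:6][O:2]2`. The step drawn here, read from left to right, is a 1,3-dipolar cycloaddition of nitrous oxide to an alkene.

Take the partners one at a time. `[N-:1]=[N+:6]=[O:2]` is a chain of three atoms, with N6 in the middle bearing the formal positive charge, N1 at one end bearing the formal negative charge, and O2 at the other end. `CCO[C:4]1=[CH:3]CCCC1` is a ring of six carbon atoms; C4 carries the ethoxy group through its oxygen and is double-bonded to C3, which carries one hydrogen, and the remaining four ring atoms are methylene carbons.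

Two bonds form as drawn: O2-C4 and N1-C3. C4-C3 drops to a single bond. O2-N6 drops to a single bond. In `CCO[C@:4]12CCCC[C@H:3]1[N:1]=[N:6][O:2]2` the new ring runs C3, N1, N6, O2, C4, and it shares C4-C3 with the ring of six carbon atoms. C4 keeps its ethoxy group.

That much is drawing; the rest has to come from the calculation. Its terms: energies are given in electronic energy at B3LYP-D3(BJ)/def2-SVP in the gas phase and a barrier is counted from the complex of the two partners, unless something else is named. The bond orders are of Wiberg's kind, in the IAO basis.

How far apart do O2 and C4 stand, and N1 and C3? 23% of the way along the stretch of the path in which the bonds change, the electronic energy at B3LYP-D3(BJ)/def2-SVP in the gas phase lies 21.8 kcal/mol above the complex of the two partners; O2-C4 measures 2.37 Å (bond order 0.13), N1-C3 measures 2.16 Å (0.26).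

Where does the transition state lie? The transition state lies at 38% of the stretch of the path in which the bonds change.

What does that climb cost? The calculation gives a barrier of 23.8 kcal/mol in electronic energy above the complex of the two partners at B3LYP-D3(BJ)/def2-SVP in the gas phase. Beside it stands a barrier of 28.2 kcal/mol in electronic energy above the complex of the two partners at ωB97M-V/def2-TZVP//B3LYP-D3(BJ)/def2-SVP in the gas phase.

Which of O2-C4 and N1-C3 has come further at the transition state? N1-C3 is further along than O2-C4 at the transition state.

How far have the bond changes come at that saddle point? Judged by how far the bond changes have come at the transition state, 36% on average (under 40% early, over 60% late), the transition state is early; the per cent of the stretch says where it lies on the way, which is another measure.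

Do the two new bonds change together or one after the other? Along the path N1-C3 changes before O2-C4.

Where on the stretch does each of them reach the middle of its change? N1-C3 reaches half of its change at 39% of the stretch of the path in which the bonds change; O2-C4 reaches half of its change at 65% of that stretch. Along the path the bonds change in one stage.

What do O2-C4 and N1-C3 measure at the far side of the stretch? 99% of the way along the stretch of the path in which the bonds change, the electronic energy at B3LYP-D3(BJ)/def2-SVP in the gas phase lies 3.3 kcal/mol below the complex of the two partners; O2-C4 measures 1.55 Å (bond order 0.81), N1-C3 measures 1.50 Å (0.96).

From the point at 99% of that stretch the energy has 4.7 kcal/mol yet to fall to the minimum at the product end of the path. The calculation gives a reaction energy that comes to -8.0 kcal/mol in electronic energy between the minima at the two ends of the path at B3LYP-D3(BJ)/def2-SVP in the gas phase. On the same geometries the more reliable ωB97M-V/def2-TZVP gives this step a reaction energy of -15.8 kcal/mol.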